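Start with the ring of five reacting atoms at the saddle point of this step, `CN/[N:9]=[NH+:7]\[CH2-:1].C[CH:2](C)C>>CN[NH:9][NH:7][CH2:1][C:2](C)(C)C`: C1, N7, N9, H2 and C2. Walk round it with me. C1 is bonded to N7, N7 is bonded to N9, and H2 sits on C2; the contacts from N9 to H2 and from C2 to C1 close the ring.

What can you read off the drawing? On the left, N7 carries a formal plus charge, C1 carries a formal minus charge, and N9 is double-bonded to N7. C2 bears three methyl groups and H2. On the right, every atom is neutral. Which bonds change? C2-C1 forms, N9-H2 forms, and C2-H2 breaks. N9-N7 drops to a single bond.

Where does the geometry come from? The saddle point and the minima on both sides were optimised at B3LYP-D3(BJ)/def2-SVP, and each other level here is a single point on those geometries. That leaves two open questions for you. How high is the barrier, and how far does the number differ from level to level? You need the convention for the energies now: the level is B3LYP-D3(BJ)/def2-SVP in the gas phase and the energies are given in electronic energy, unless something else is named; a barrier is counted from the separated molecules.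

Three other levels are on the board, so take them one functional after another. What does the switch to the next name do? In electronic energy in the gas phase, the change from B3LYP-D3(BJ)/def2-SVP to B3LYP/def2-SVP//B3LYP-D3(BJ)/def2-SVP raises the barrier, counted from the separated molecules, by 7.9 kcal/mol. Now the second one: in electronic energy in the gas phase, the change from B3LYP-D3(BJ)/def2-SVP to M06-2X/def2-TZVP//B3LYP-D3(BJ)/def2-SVP raises the barrier, counted from the separated molecules, by 4.0 kcal/mol. And the third? In electronic energy in the gas phase, the change from B3LYP-D3(BJ)/def2-SVP to ωB97M-V/def2-TZVP//B3LYP-D3(BJ)/def2-SVP raises the barrier, counted from the separated molecules, by 3.2 kcal/mol.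

Those were the shifts, so turn to the barriers themselves, in the same order. Your reference is a 46.4 kcal/mol barrier in electronic energy above the separated molecules at B3LYP-D3(BJ)/def2-SVP in the gas phase. Next on the board stands a 54.3 kcal/mol barrier in electronic energy above the separated molecules at B3LYP/def2-SVP//B3LYP-D3(BJ)/def2-SVP in the gas phase. The second of the other levels gives a 50.4 kcal/mol barrier in electronic energy above the separated molecules at M06-2X/def2-TZVP//B3LYP-D3(BJ)/def2-SVP in the gas phase. Write down, as the last entry, a 49.6 kcal/mol barrier in electronic energy above the separated molecules at ωB97M-V/def2-TZVP//B3LYP-D3(BJ)/def2-SVP in the gas phase.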